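`C1C[C:2]([CH3:8])=[C:7]([C:5](C2CC2)=[O:6])C1>>C1C[C:2](=[CH2:8])/[C:7](=[C:5](/C2CC2)[OH:6])C1`

`c1cc([C:5]([C:7]2=[C:2]([CH3:8])CCC2)=[O:6])ccn1>>c1cc(/[C:5](=[C:7]2\CCC[C:2]2=[CH2:8])[OH:6])ccn1`

The two reactions drawn here belong to one class: read from left to right, each is a [1,5] sigmatropic shift of hydrogen from a methyl group, cis to the carbonyl group, to the oxygen of an enone or enal, giving a dienol.

What stays the same in the cyclopropyl member and the 4-pyridyl member is a five-membered carbocycle with one double bond in the ring and three unlabelled methylene carbons. Each reactant is a ketone. Ring atom C2 bears the methyl carbon C8, which holds H8, and its doubly bonded ring neighbour C7 bears the carbonyl carbon C5, which is double-bonded to O6. The atoms C8, C2, C7, C5 and O6 form an unbroken chain, with H8 on one end. In the one step drawn, H8-O6 forms and H8-C8 breaks. C8-C2 rises to a double bond, C2-C7 drops to a single bond, C7-C5 rises to a double bond and C5-O6 drops to a single bond. The one group that differs is bonded directly to C5, an atom of this chain. The cyclopropyl member carries a cyclopropyl group there. The 4-pyridyl member carries a pyridine ring, attached through the carbon opposite its nitrogen. Each product has C8 as a terminal methylene carbon on the ring and has the former H8 on O6, with the varied group unchanged on C5.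

No lower barrier is named where the two lie within 1.0 kcal/mol; one set of geometries, from B3LYP-D3(BJ)/def2-SVP, serves both levels; either member's barrier starts from the reactant at its lowest located minimum; every barrier below is an electronic energy in the gas phase. The cyclopropyl member comes to a barrier of 29.6 kcal/mol at B3LYP-D3(BJ)/def2-SVP, the 4-pyridyl member to one of 28.1 kcal/mol, a gap of 1.5 kcal/mol with the 4-pyridyl member as the lower. At ωB97M-V/def2-TZVP the barrier is 32.5 kcal/mol for the cyclopropyl member and 32.0 kcal/mol for the 4-pyridyl member; at 0.5 kcal/mol apart the two are too close to call. Going from B3LYP-D3(BJ)/def2-SVP to ωB97M-V/def2-TZVP, the barrier of the cyclopropyl member moves by +2.9 kcal/mol, that of the 4-pyridyl member by +3.9 kcal/mol; with its sign, as the 4-pyridyl member's barrier less the cyclopropyl member's, the gap reads -1.5 kcal/mol and then -0.5 kcal/mol: a move of 1.0 kcal/mol. Across 199 counted pairs of 138 reactions in this class, barriers move by 3.0 kcal/mol in the median, gaps by 0.3 kcal/mol, each taken without its sign; in eight of ten pairs the gap moves by 0.8 kcal/mol at most; the order that is called at B3LYP-D3(BJ)/def2-SVP, in 77 pairs, stands at ωB97M-V/def2-TZVP in 51, is turned round in none and is too close to call in 26; this pair is among those counted. When a further pair of the class is taken up, the gap at B3LYP-D3(BJ)/def2-SVP carries over to ωB97M-V/def2-TZVP as it is, within 0.8 kcal/mol in eight cases of ten; the barriers themselves move at least twice as far: 3.0 kcal/mol in the median against 0.3 kcal/mol; the 0.8 kcal/mol comes from the spread of the gaps' moves and says nothing of the error of either level. This pair's gap moves by 1.0 kcal/mol, beyond the allowance of 0.8 kcal/mol; the pair's order, called at B3LYP-D3(BJ)/def2-SVP, comes too close to call at ωB97M-V/def2-TZVP.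

How often such an estimate holds was counted on some computed cases of the class; for further cases it may hold less often.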